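`COC(=O)[C:8]#[N+:4][N-:9]C.FC(F)(F)[C:5]#[N:6]`

Start with the ring where the bonds change: five reacting atoms, C8, N4 and N9 from one molecule, C5 and N6 from the other. The reaction as drawn: `COC(=O)[C:8]#[N+:4][N-:9]C.FC(F)(F)[C:5]#[N:6]>>COC(=O)[c:8]1[n:4][n:9](C)[c:5](C(F)(F)F)[n:6]1`. One molecule is built on a chain of three atoms: C8 is triple-bonded to N4, N4 carries a formal positive charge, and N9 next to it carries a formal negative charge. C8 bears a methyl ester group, attached through its carbonyl carbon, and N9 bears a methyl group. The other molecule is trifluoroacetonitrile: C5 is triple-bonded to N6, and C5 bears the trifluoromethyl group. Two bonds form: C8-N6 joins the carbon end of the chain to the nitrogen of the cyano group, and N9-C5 joins the methyl-bearing nitrogen to the cyano carbon. C8-N4 drops to a double bond, and N6-C5 drops to a double bond. The formal charges on N4 and N9 are gone. The product is a neutral ring of five atoms, three of them nitrogen. A card (a summary in numbers, counted over reactions of one class) of this reaction's class rests on 55 reactions that we have computed ourselves; each is, as drawn, a 1,3-dipolar cycloaddition of a nitrile imine to a nitrile; they all pair a nitrile imine with a nitrile whose cyano group stands on a saturated carbon or an aromatic ring, a cyanoformate ester, a carbamoyl cyanide, a sulfonyl cyanide, or an N,N-disubstituted cyanamide. At ωB97M-V/def2-TZVP//B3LYP-D3(BJ)/def2-SVP in the gas phase, all energies are electronic; a barrier counts from the separated molecules. 5.7 kcal/mol is the card's median barrier, and 2.1 kcal/mol to 8.5 kcal/mol holds eight of ten of its barriers. The card checks itself: one member is left out and estimated by the median of the rest, and so each in turn; the mean miss is 2.3 kcal/mol, and 47% of the members are met within two kcal/mol. Left out in its turn, this reaction is given 5.8 kcal/mol. Computed, this reaction's barrier comes to 4.7 kcal/mol. Held against the range that eight in ten of the card's barriers fill, this barrier lies inside it. By 1.1 kcal/mol the estimate is too high: a miss smaller than the card's mean error, 2.3 kcal/mol. At the saddle point, the card has C8-N6 between 1.96 Å and 2.38 Å in eight of ten reactions and estimates 2.11 Å; calculated: 2.29 Å; the card has N9-C5 between 2.14 Å and 2.70 Å in eight of ten reactions and estimates 2.34 Å; calculated: 2.19 Å. Which of the two forming bonds is the longer, the estimate has wrong: it says N9-C5, the calculation C8-N6.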